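Let us put the step on the board and read it slowly: `C[Si](C)(C)C[C:5]#[N+:10][N-:2]/[CH:1]=[C:6](/C)[CH3:4]>>C[Si](C)(C)C/[CH:5]=[N:10]/[N:2]=[CH:1]\[C:6](C)=[CH2:4]`. On the left, C5 is the nitrile carbon. It carries a trimethylsilylmethyl group and is drawn with a triple bond to N10, and N10, with its formal positive charge, is joined to N2, with its formal negative charge. N2 carries the vinyl group: C1 bears one hydrogen and is double-bonded to C6, and C6 holds two methyl groups, one of which is C4, the carbon that holds H4.

The step drawn here, read from left to right, is a [1,6] shift of hydrogen from a methyl group, cis to the dipole on the far carbon of the vinyl group, to the nitrile carbon of an N-vinyl nitrile imine, giving an azine. This shift is one of two rival steps of this nitrile imine, and this record does not show it to beat the other, ring closure to a 4H-pyrazole.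

Now we do the bookkeeping on the drawing. H4 moves from C4 to C5, so H4-C4 breaks and H4-C5 forms. Along the chain between those two carbons, C4-C6 rises to a double bond, C6-C1 drops to a single bond, C1-N2 rises to a double bond and N10-C5 drops from a triple to a double bond.

Where does H4 stand between C4 and C5 at the saddle point? We begin with the reactant, which has an H4-C4 distance of 1.11 Å at the reactant end of the path. At the transition state, the optimised structure has 1.37 Å for H4-C5 and 1.36 Å for H4-C4 at the transition state.

We need one convention for the bonds: by bond order is meant the Wiberg bond order in the IAO basis, by charge the IAO charge, at B3LYP-D3(BJ)/def2-SVP. How far has each of the two bonds to H4 changed? In the calculation, H4-C4 has made 49% of its change in bond order at the transition state, and H4-C5 has made 47% of its change in bond order. Putting the two side by side, H4-C4 and H4-C5 are about equally far along at the transition state.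

What about the chain that links C4 to C5? Here we find C4-C6 with a bond order of 1.28 at the transition state, C6-C1 with a bond order of 1.47 and C1-N2 with a bond order of 1.33. At the nitrogen end, the structure has N2-N10 with a bond order of 1.37 and N10-C5 with a bond order of 1.93.

And what charge does the migrating atom carry on its way across? We can set H4 with a charge of 0.12 e at the reactant end of the path beside H4 with a charge of 0.12 e at the transition state.

Where does this saddle point lie between the two ends, and what does the path look like? This is a central transition state, and the path has a single stage.

That leaves the energies, and we should fix the convention for them. For the numbers to come, what follows is enthalpy at ωB97M-V/def2-TZVP on geometries from B3LYP-D3(BJ)/def2-SVP in the gas phase, with each barrier counted from the reactant at its lowest located minimum, wherever nothing else is named. How high is the climb to this saddle point? The calculation gives a barrier of 22.7 kcal/mol at ωB97M-V/def2-TZVP//B3LYP-D3(BJ)/def2-SVP in the gas phase, in enthalpy, above the reactant at its lowest located minimum.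

Where does the step end? On the right of the board stands the azine `C=C(C)/C=N\N=C\C[Si](C)(C)C`, and for it we write down a -21.7 kcal/mol reaction energy at ωB97M-V/def2-TZVP//B3LYP-D3(BJ)/def2-SVP in the gas phase, in enthalpy, between the reactant and the product, each at its lowest located minimum.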